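In the diene `[CH2:2]=[CH:7]/[CH:4]=[CH:1]/[N+](=O)[O-]` a nitro group sits on C1, and the carbon chain runs on through C4 and C7 to the unsubstituted methylene end C2. In the aldehyde `[O:8]=[CH:3]C1CC1` the carbonyl carbon C3 carries a cyclopropyl ring and is doubly bonded to O8. The product `O=[N+]([O-])[C@@H:1]1[CH:4]=[CH:7][CH2:2][O:8][C@H:3]1C1CC1` shows what has to happen. C1-C3 forms and C2-O8 forms, C4-C7 rises to a double bond, and C1-C4, C7-C2 and C3-O8 each drop to a single bond. The reacting atoms form a ring of six atoms at the exo transition state.

The forecaster reasoned that the nitro group drains the diene of electron density while the carbonyl group is itself a poor donor. With neither partner offering a good donor to the other, the climb of an uncatalysed thermal addition was expected to be hard. For the reaction energy the forecaster argued that the exchange of two pi bonds for two sigma bonds should release energy. It reasoned that the nitro group's lost conjugation and a weaker carbon-oxygen single bond would take part of that release back.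

A convention comes before any energy: unless something else is named, an energy here is an electronic energy at ωB97M-V/def2-TZVP on geometries from B3LYP-D3(BJ)/def2-SVP in the gas phase, and a barrier is counted from the separated molecules. The saddle point then stands for a 25.2 kcal/mol barrier in electronic energy above the separated molecules at ωB97M-V/def2-TZVP//B3LYP-D3(BJ)/def2-SVP in the gas phase. The blind forecast of 30.0 kcal/mol for the barrier in electronic energy above the separated molecules at ωB97M-V/def2-TZVP//B3LYP-D3(BJ)/def2-SVP in the gas phase came out 4.8 kcal/mol too high. Across the whole step the calculation finds a reaction energy of -24.3 kcal/mol in electronic energy between the separate, relaxed molecules of the two sides at ωB97M-V/def2-TZVP//B3LYP-D3(BJ)/def2-SVP in the gas phase. On this side of the energy balance, the blind forecast of -16.0 kcal/mol for the reaction energy in electronic energy between the separate, relaxed molecules of the two sides at ωB97M-V/def2-TZVP//B3LYP-D3(BJ)/def2-SVP in the gas phase came out 8.3 kcal/mol too high.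

The same saddle point carries other numbers once the kind of energy changes. With vibrations included, going from electronic energy to electronic energy with zero-point energy at B3LYP-D3(BJ)/def2-SVP in the gas phase raises the barrier, counted from the separated molecules, by 2.1 kcal/mol. For the thermal step, going from electronic energy to enthalpy at B3LYP-D3(BJ)/def2-SVP in the gas phase raises the barrier, counted from the separated molecules, by 1.1 kcal/mol. The harmonic free energy yields a 41.0 kcal/mol barrier in free energy (harmonic, 1 atm) above the separated molecules at ωB97M-V/def2-TZVP//B3LYP-D3(BJ)/def2-SVP in the gas phase. In the treatment of low modes after Grimme, the entropy of each vibration lies between that of a harmonic oscillator and that of a free rotor, closer to the rotor the softer the vibration, while zero-point energy and enthalpy stay harmonic. This treatment leads to a 41.4 kcal/mol barrier in free energy (low modes after Grimme, 1 atm) above the separated molecules at ωB97M-V/def2-TZVP//B3LYP-D3(BJ)/def2-SVP in the gas phase. The other standard state corresponds to a 39.5 kcal/mol barrier in free energy (low modes after Grimme, 1 M) above the separated molecules at ωB97M-V/def2-TZVP//B3LYP-D3(BJ)/def2-SVP in the gas phase.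

From where is the barrier counted? With the starting point moved, the step has a 28.6 kcal/mol barrier in electronic energy above the complex of the two partners at ωB97M-V/def2-TZVP//B3LYP-D3(BJ)/def2-SVP in the gas phase.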